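Notes to self on this ring contraction, starting from what is drawn. The reactant `O=[C:2]1O[CH:4]=[C:5](O)C[O:7]1` is a single ring that holds all the reacting atoms. C2 is a carbonyl carbon that carries two ring oxygens; one of them is O7, the other links C2 to C4. C4 is a vinylic carbon with one hydrogen, double-bonded to C5. C5 bears a hydroxyl group and a methylene carbon, and that methylene carbon is attached to O7. The product `O=[C:2]1O[CH:4]1[C:5]1(O)C[O:7]1` holds two three-membered rings joined by the bond between C4 and C5. One ring is made of C2, its remaining ring oxygen and C4. The other is made of C5, the methylene carbon and O7.

Bond bookkeeping from the drawings: C2-C4 forms, C5-O7 forms, C2-O7 breaks, and C5-C4 drops to a single bond. The four reacting atoms C2, C4, C5 and O7 make up a four-membered ring at the transition state.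

What would one expect from the structures alone? The forecaster reasoned that two small rings replace one larger ring, and that a double bond and a carbonate carbon-oxygen bond are given up. The forecaster concluded that the product should lie high in energy, so the transition state should be late. On the sequence, the forecaster held that the departure of O7 from C2 unlocks everything else. It expected that bond to stretch first, with the new carbon-carbon bond expected only near the top. The forecaster pictured positive character at C5 supported by the hydroxyl group, and it thought that O7 would then close onto C5. The forecaster still expected a single passage with no hidden intermediate. The barrier was expected to be very high.

Now the conventions. For energies, what follows is electronic energy at B3LYP-D3(BJ)/def2-SVP in the gas phase wherever nothing else is named, with each barrier counted from the minimum at the reactant end of the path. For the bonding measures, by bond order is meant the Wiberg bond order in the IAO basis, by charge the IAO charge.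

Walking the path from the reactant end, the place to stop is the top, looking at all three changing bonds around the four-membered ring. In the calculation, 48% into the stretch of the path in which the bonds change, the electronic energy at B3LYP-D3(BJ)/def2-SVP in the gas phase stands at 82.4 kcal/mol above the minimum at the reactant end of the path; C2-C4 is 1.55 Å long (bond order 0.71), C5-O7 is 1.99 Å long (0.31), C2-O7 is 1.92 Å long (0.36). On location, the transition state comes at 48% of the stretch of the path in which the bonds change. On where that puts it: the blind forecast that the transition state would be late does not hold: judged by how far the bond changes have come, the transition state is central.

How high is the climb? The calculation gives a barrier of 82.4 kcal/mol in electronic energy above the minimum at the reactant end of the path at B3LYP-D3(BJ)/def2-SVP in the gas phase. A single-point check on the same geometry gives a barrier of 81.6 kcal/mol in electronic energy above the minimum at the reactant end of the path at ωB97M-V/def2-TZVP//B3LYP-D3(BJ)/def2-SVP in the gas phase. On the height: the blind forecast of 65.0 kcal/mol for the barrier in electronic energy above the minimum at the reactant end of the path at B3LYP-D3(BJ)/def2-SVP in the gas phase came out 17.4 kcal/mol too low.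

Which bonds go when? For the two new bonds, along the path C2-C4 changes before C5-O7. For the epoxide closure against the cleavage, along the path C5-O7 lags behind C2-O7. On the cleavage against the carbon-carbon closure: the blind forecast that C2-O7 would change before C2-C4 along the path has the numbers at the transition state leaning against it: they put C2-C4 ahead, though not by enough on every measure for a firm call. On the number of passages: the forecast that the path would run in one stage holds: along the path the bonds change in one stage.

Next, look at the product end, where both small rings can be checked, along with the distance of O7 from C2. The calculation shows that 99% into the stretch of the path in which the bonds change, the electronic energy at B3LYP-D3(BJ)/def2-SVP in the gas phase stands at 54.6 kcal/mol above the minimum at the reactant end of the path; C2-C4 is 1.46 Å long (bond order 0.91), C5-O7 is 1.50 Å long (0.83), C2-O7 is 2.35 Å long (0.04).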